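What sits on the reacting atoms? The step as drawn is `c1ccc([C:8]#[N+:6][S-:1])cc1.Fc1cccc([CH:3]=[CH2:5])c1>>Fc1cccc([C@@H:3]2[S:1][N:6]=[C:8](c3ccccc3)[CH2:5]2)c1`. C8 carries a phenyl ring and is joined to N6, which bears the formal positive charge; S1, bonded to N6, bears the formal negative charge. In the alkene, C3 carries a phenyl ring with a fluorine atom meta to the point of attachment, while C5 is a methylene end with hydrogens alone. Two bonds form, C8-C5 and S1-C3. C5-C3 drops to a single bond, the triple bond C8-N6 becomes a double bond, and the product holds a five-membered ring. As drawn, from left to right, this step is a 1,3-dipolar cycloaddition of a nitrile sulfide to an alkene.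

What has to be known next? The structures give no height for the barrier, and any height belongs to a level of theory. The saddle point and the minima on both sides were optimised at B3LYP-D3(BJ)/def2-SVP, and each other level here is a single point on those geometries. The setting, unless another is named: electronic energy, B3LYP-D3(BJ)/def2-SVP, the gas phase, with a barrier measured from the separated molecules. Two questions are open. How high is the barrier at each level? And how far do the numbers differ between levels?

Start where the geometries were found. The calculation has a barrier that comes to 2.8 kcal/mol in electronic energy above the separated molecules at B3LYP-D3(BJ)/def2-SVP in the gas phase. And what separates the two sides of the step? For them it finds a reaction energy of -42.4 kcal/mol in electronic energy between the separate, relaxed molecules of the two sides at B3LYP-D3(BJ)/def2-SVP in the gas phase.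

Is that barrier tied to its level? Next comes B3LYP/6-31G(d). On those same geometries the result is a barrier that comes to 12.5 kcal/mol in electronic energy above the separated molecules at B3LYP/6-31G(d)//B3LYP-D3(BJ)/def2-SVP in the gas phase. What is the shift? Set against B3LYP-D3(BJ)/def2-SVP, B3LYP/6-31G(d)//B3LYP-D3(BJ)/def2-SVP raises the barrier, counted from the separated molecules, by 9.7 kcal/mol; both barriers are in electronic energy in the gas phase. And the two sides of the step? Here the computed value is a reaction energy of -33.4 kcal/mol in electronic energy between the separate, relaxed molecules of the two sides at B3LYP/6-31G(d)//B3LYP-D3(BJ)/def2-SVP in the gas phase.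

One level remains, M06-2X/def2-TZVP. What height does it give the saddle point? The answer is a barrier that comes to 9.4 kcal/mol in electronic energy above the separated molecules at M06-2X/def2-TZVP//B3LYP-D3(BJ)/def2-SVP in the gas phase. How far does that stand from the geometry's own level? Set against B3LYP-D3(BJ)/def2-SVP, M06-2X/def2-TZVP//B3LYP-D3(BJ)/def2-SVP raises the barrier, counted from the separated molecules, by 6.6 kcal/mol; both barriers are in electronic energy in the gas phase. Last, the two sides: the step has a reaction energy of -44.1 kcal/mol in electronic energy between the separate, relaxed molecules of the two sides at M06-2X/def2-TZVP//B3LYP-D3(BJ)/def2-SVP in the gas phase.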